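What has to happen in `C1COC(C[CH:7]=[O+:6][BH3-:1])O1>>C1COC(C[CH2:7][O:6][BH2:1])O1` when the reaction is read from left to right?

One bond has to be made, H1-C7, and one has to be broken, B1-H1. As drawn, from left to right, this step is a hydride shift from boron to carbon in the Lewis adduct of a borane and a carbonyl compound.

Start with the reactant as a whole, `C1COC(C[CH:7]=[O+:6][BH3-:1])O1`, which is one neutral molecule. At one end stands a saturated five-membered ring of three carbons and two oxygens, with both oxygens attached to the same ring carbon. That ring carbon bears a hydrogen and a methylene group, and the methylene group leads to C7. C7 carries one hydrogen of its own and is double-bonded to O6. O6 is bonded to B1 as well, and it carries the formal positive charge of the drawing. B1 carries the formal negative charge and three hydrogens: H1 and two others.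

The reacting atoms form the chain H1, B1, O6, C7. H1 and C7 are the two ends of that chain, and the reactant has no bond between them.

In the product, `C1COC(C[CH2:7][O:6][BH2:1])O1`, H1-C7 is the new bond, C7-O6 drops to a single bond, and C7 now bears two hydrogens. O6 bears two single bonds, to C7 and to B1, and no formal charge. B1 bears two hydrogens and no formal charge. The line between B1 and O6 is single on both sides as drawn. The five-membered ring and its methylene group appear in the same form on both sides.

In this class one molecule passes through the saddle point; level, geometries and harmonic frequencies: B3LYP-D3(BJ)/def2-SVP, gas phase; both barriers count from the reactant at its lowest located minimum. The energy that vibrations keep at absolute zero, the zero-point energy, differs between starting point and saddle point: that difference is added. A correction of -1.0 kcal/mol leads from 15.1 kcal/mol in electronic energy to 14.1 kcal/mol with zero-point energy. In the 177 reactions counted for this class the median correction is -0.9 kcal/mol, four in five from -1.2 kcal/mol to -0.7 kcal/mol. For a further reaction of the class: its electronic barrier less 0.9 kcal/mol, margin 0.3 kcal/mol: enough in at least four of five counted reactions. 15.1 kcal/mol less 0.9 kcal/mol leaves 14.2 kcal/mol; computed: 14.1 kcal/mol; the gap, 0.1 kcal/mol, lies inside the margin.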